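Look at the groups on and next to the reacting atoms in the reaction as drawn: `CCOC(=O)N1C[C:1](=[O+:3][O-:8])C1>>CCOC(=O)N1C[C:1]2(C1)[O:3][O:8]2`. The step drawn here, read from left to right, is a closure of a carbonyl oxide to a dioxirane. What sits at the reacting atoms? C1 is a carbon of a four-membered azetidine ring, bears no hydrogen, and has a methylene group on either side. It is joined by a double bond to O3, which carries the formal positive charge. O3 in turn is bonded to the terminal oxygen O8, which carries the formal negative charge. What lies beyond the methylene groups? Both lead to the ring nitrogen, and that nitrogen bears an ethoxycarbonyl group. Which bonds change? C1-O8 forms, and C1-O3 drops to a single bond. What is new in the product? A three-membered ring of C1, O3 and O8 has closed, C1 is now a spiro centre, and both oxygens have lost their formal charges. Counted from the reactant at its lowest located minimum: electronic energies, gas phase, geometries from B3LYP-D3(BJ)/def2-SVP throughout. 19.0 kcal/mol at M06-2X/def2-TZVP, 16.2 kcal/mol at ωB97M-V/def2-TZVP: this step's barrier moves by -2.8 kcal/mol between the two. The moves of 32 steps computed alike in its class have the median -2.5 kcal/mol; eight of ten of those steps lie between -2.8 kcal/mol and -2.3 kcal/mol: this step lies at the lower edge of that span. For a next step computed alike expect the barrier at ωB97M-V/def2-TZVP within 0.3 kcal/mol of its barrier at M06-2X/def2-TZVP plus the class's median: in the class itself that held for eight of ten or more of the steps. Left as they are, this step's two barriers are 2.8 kcal/mol apart; adding the median gives 16.5 kcal/mol and leaves 0.3 kcal/mol: within the allowance. This step is itself among the 32 steps counted.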